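`CC(C)(C)O[C:5]([O:3][CH2:2][C:4]#[CH:6])=[CH2:7]`

C7-C6 is the bond to make and O3-C2 the bond to break in `CC(C)(C)O[C:5]([O:3][CH2:2][C:4]#[CH:6])=[CH2:7]>>CC(C)(C)O[C:5](=[O:3])[CH2:7][CH:6]=[C:4]=[CH2:2]`.

As drawn, from left to right, this step is a propargyl Claisen-type [3,3]-sigmatropic rearrangement to an allene.

The reactant, `[CH:6]#[C:4][CH2:2][O:3][C:5](=[CH2:7])OC(C)(C)C`, is an open chain. C5 carries a double bond to the methylene carbon C7, the oxygen O3, and the oxygen of a tert-butoxy group. O3 links C5 to the methylene carbon C2, and C2 is joined to C4, the inner carbon of a terminal alkyne whose outer carbon, C6, carries one hydrogen.

Read along the chain, the atoms run C7, C5, O3, C2, C4, C6: a double bond, three single bonds, then a triple bond. The two ends of that run, C7 and C6, are the atoms that bond to each other. The bond that breaks, O3-C2, is the middle bond of the run.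

The product, `[CH2:2]=[C:4]=[CH:6][CH2:7][C:5](=[O:3])OC(C)(C)C`, is a tert-butyl ester. C5 is now the ester carbon, double-bonded to O3 and still carrying the tert-butoxy oxygen. C7 is a methylene carbon between C5 and C6. C6 keeps its one hydrogen and is double-bonded to C4, and C4 is double-bonded to C2, now a terminal methylene carbon. C6, C4 and C2 make up the allene, with C4 as its middle carbon.

Now the remaining bonds. C5-O3 rises to a double bond, and C2-C4 rises to a double bond. C7-C5 drops to a single bond. C4-C6 goes from a triple bond to a double bond. That makes six bonds changing in the same step: one forms, one breaks, four change order. No hydrogen moves: C2 and C7 carry two hydrogens each on both sides of the arrow, C6 carries one on both sides, and C4 carries none.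

As for what sits at the reacting atoms, the tert-butoxy group on C5 is the one substituent other than hydrogen on the whole run. C2, C6 and C7 carry hydrogen and nothing else beyond their chain neighbours. At the saddle point the reacting atoms form a ring of six atoms: C7, C5, O3, C2, C4 and C6.

Counted from the minimum at the reactant end of the path, the energies are electronic, at B3LYP-D3(BJ)/def2-SVP in the gas phase; how far a bond has come is measured by the share made of its change in Wiberg bond order from end to end of the path. 19.4 kcal/mol is the barrier, -44.1 kcal/mol the reaction energy. At the saddle point C7-C6 measures 2.23 Å (bond order 0.31) and O3-C2 measures 1.67 Å (bond order 0.63). There the two forming and breaking bonds have come 32% of their way on the mean; in its class, 190 steps computed alike, the median is 38% and eight of ten lie between 35% and 41%: this step lies under the lower end of that span. These steps split at their median reaction energy, -24.2 kcal/mol: the more downhill half has its saddle points at a median of 37%, the other half at 40%: in this class the bonds have come less far at the saddle points of the more downhill steps; this step is of the more downhill half. Its class beside two others computed alike, in the order of their median reaction energies; each gives that median and the median of how far the bonds have come at the saddle points: 47 steps of the kind a 1,3-dipolar cycloaddition of a nitrile imine to a nitrile: -78.0 kcal/mol, 17%; this step's own class, 190 steps: -24.2 kcal/mol, 38%; 47 steps of the kind a [3,3]-sigmatropic shift of an allylic azide (Winstein rearrangement): +3.7 kcal/mol, 53%. Within 3 points of the median of this step's class: there lie eight of ten or more of its steps, and so much a next step of the class has to allow for; less far the more downhill that next step is.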